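The forecaster's first thought on seeing `COC(=O)[C:4]#[N+:6][N-:1]C.OC[C:2]#[CH:9]>>COC(=O)[c:4]1[n:6][n:1](C)[cH:9][c:2]1CO` was that a five-membered ring would be built out of two triple bonds. As drawn, from left to right, this step is a 1,3-dipolar cycloaddition of a nitrile imine to an alkyne. Partner A is `C[N-:1][N+:6]#[C:4]C(=O)OC`, which bears N1, C4 and N6, and partner B is `[CH:9]#[C:2]CO`, which bears C2 and C9.

In partner A the chain of reacting atoms runs from C4 through N6 to N1. C4 carries the ester group and N1 carries a methyl group. As drawn, N6 bears a formal positive charge and N1 a formal negative charge. In partner B, C2 is the internal carbon of the alkyne and bears the hydroxymethyl group, while C9 is the terminal carbon with its hydrogen. Two bonds form, C4-C2 and N1-C9, and they close a ring made of C4, N6, N1, C9 and C2. The ring takes three of its atoms from partner A and two from partner B. In the product, C4-N6 and C2-C9 are ring bonds and no longer triple bonds. The ester group sits on C4, the hydroxymethyl group on the neighbouring C2, the methyl group on N1 and the hydrogen on C9.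

From a ring made out of two triple bonds, the forecaster expected a strongly exothermic step. The forecaster reasoned that the transition state should therefore sit on the reactant side of the path. The forecaster reasoned that both forming bonds would be long compared with the final ring bonds. The forecaster expected the ester group on C4 to pull electron density from that carbon and to make it the electrophilic end of partner A. So C4-C2 should be clearly shorter than N1-C9 at the transition state. The forecaster inferred a figure for each of these two lengths. The hydroxymethyl group on C2 was thought to be a weak donor that would get in the way of C4. The forecaster concluded that this meeting of two substituted carbons would slow the path somewhat. The forecaster inferred a figure for the barrier above the encounter complex.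

In the calculation, the path runs in one stage. At its saddle point the reacting atoms form a ring of five atoms. The carbon-carbon contact is the place to begin, and the optimised structure has C4-C2 measuring 2.37 Å at the transition state. The forecast of 2.25 Å for C4-C2 was 0.12 Å too short, which counts as a hit. Across the ring lies the nitrogen-carbon contact, and here the saddle point has N1-C9 measuring 2.44 Å. The forecast of 2.55 Å for N1-C9 was 0.11 Å too long, which counts as a hit. For scale, the finished ring has C4-C2 measuring 1.43 Å at the product end of the path and N1-C9 measuring 1.37 Å.

Lengths alone leave open how much bonding has developed at the saddle point. Bond orders are Wiberg bond orders in the IAO basis and charges are IAO charges, at B3LYP-D3(BJ)/def2-SVP. The saddle point carries C4-C2 with a bond order of 0.21 at the transition state and N1-C9 with a bond order of 0.18. Beside them stand C4-N6 with a bond order of 1.97, N6-N1 with a bond order of 1.56 and C2-C9 with a bond order of 2.65. On the scale of the whole path, C4-C2 stands at 17% of its change in bond order, and N1-C9 stands at 14% of its change in bond order. The two forming bonds have made 15% of their change in bond order on average. The same structure has a synchronicity of 0.90 at the transition state. At the transition state, C4-C2 and N1-C9 are about equally far along. The blind forecast that the transition state would be early holds: this is an early transition state.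

The frontier orbitals of the two molecules are the next thing to read. Partner A offers the HOMO of partner A at -6.5 eV at B3LYP-D3(BJ)/def2-SVP and the LUMO of partner A at -1.3 eV at B3LYP-D3(BJ)/def2-SVP. Partner B offers the HOMO of partner B at -7.5 eV at B3LYP-D3(BJ)/def2-SVP and the LUMO of partner B at 0.4 eV at B3LYP-D3(BJ)/def2-SVP. The gap from the HOMO of partner A to the LUMO of partner B at B3LYP-D3(BJ)/def2-SVP, 7.0 eV, is larger than the gap from the HOMO of partner B to the LUMO of partner A at B3LYP-D3(BJ)/def2-SVP, 6.2 eV.

The energies come next. The level is ωB97M-V/def2-TZVP//B3LYP-D3(BJ)/def2-SVP in the gas phase, the energies are given in electronic energy and a barrier is counted from the complex of the two partners, unless something else is named. The whole step comes with a reaction energy that comes to -112.7 kcal/mol in electronic energy between the minima at the two ends of the path at ωB97M-V/def2-TZVP//B3LYP-D3(BJ)/def2-SVP in the gas phase. Two continuum models of solvent were tried on the saddle point. The barrier, counted from the complex of the two partners, moves by 0.4 kcal/mol on the way from the gas phase into the SMD (solvation model based on density) continuum model of acetonitrile, at B3LYP-D3(BJ)/def2-SVP, in electronic energy: the two values count as about the same. The barrier, counted from the complex of the two partners, moves by 0.5 kcal/mol on the way from the gas phase into the SMD (solvation model based on density) continuum model of toluene, at B3LYP-D3(BJ)/def2-SVP, in electronic energy: the two values count as about the same. That leaves the height of the saddle point in the gas phase, level by level. With the saddle point and the minima on both sides kept as optimised at B3LYP-D3(BJ)/def2-SVP, the barrier in electronic energy above the complex of the two partners in the gas phase comes to 10.4 kcal/mol at B3LYP-D3(BJ)/def2-SVP, 11.3 kcal/mol at B3LYP/6-31G(d), 14.2 kcal/mol at M06-2X/def2-TZVP, 10.7 kcal/mol at PBE0-D3(BJ)/def2-TZVP and 12.7 kcal/mol at ωB97M-V/def2-TZVP. The blind forecast of 14.0 kcal/mol for the barrier in electronic energy above the complex of the two partners at ωB97M-V/def2-TZVP//B3LYP-D3(BJ)/def2-SVP in the gas phase was 1.3 kcal/mol too high, which counts as a hit.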